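In `C[N+:2]([B-:9](F)(F)[CH2:4][CH:1]=[CH2:6])=[CH2:7]>>C[N:2]([B:9](F)F)[CH2:7][CH2:6][CH:1]=[CH2:4]`, the bond C6-C7 has to be made and the bond C4-B9 has to be broken. The step drawn here, read from left to right, is a transfer of the allyl group from boron to the imine carbon within the adduct of an allylborane with an imine, over a ring of six, giving an aminoborane. The allyl chain changes its bonding on the way: C1-C4 rises to a double bond, while C6-C1 drops to a single bond. On the other side of the ring, N2-C7 drops to a single bond. The reactant carries a formal negative charge on B9 and a formal positive charge on N2, and the product carries neither. Followed atom by atom, the drawn reactant is one chain running from C6 through C1, C4, B9 and N2 to C7, so the new bond joins the two ends of that chain. At the saddle point the reacting atoms form a ring of six atoms, and these lie roughly as in the boat form of cyclohexane.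

How high is that saddle point above the reactant? And how far does the answer move when the kind of energy or the level of theory changes while the structures stay as they are?

Unless the sentence names something else, read every energy as electronic energy at ωB97M-V/def2-TZVP on geometries from B3LYP-D3(BJ)/def2-SVP in the gas phase and every barrier as measured from the reactant at its lowest located minimum. For this step the calculation finds a barrier that comes to 15.1 kcal/mol above the reactant at its lowest located minimum, in electronic energy at ωB97M-V/def2-TZVP//B3LYP-D3(BJ)/def2-SVP in the gas phase.

Zero-point energy is the vibrational energy that a molecule retains even in its lowest vibrational state. With that term included, the step shows a barrier that comes to 15.3 kcal/mol above the reactant at its lowest located minimum, in electronic energy with zero-point energy at ωB97M-V/def2-TZVP//B3LYP-D3(BJ)/def2-SVP in the gas phase. In a parallel reading, at B3LYP-D3(BJ)/def2-SVP in the gas phase, electronic energy with zero-point energy in place of electronic energy moves the barrier, counted from the reactant at its lowest located minimum, by 0.2 kcal/mol: the two values count as about the same. Enthalpy comes next, with a barrier that comes to 14.5 kcal/mol above the reactant at its lowest located minimum, in enthalpy at ωB97M-V/def2-TZVP//B3LYP-D3(BJ)/def2-SVP in the gas phase. The parallel reading runs as follows here: at B3LYP-D3(BJ)/def2-SVP in the gas phase, enthalpy in place of electronic energy moves the barrier, counted from the reactant at its lowest located minimum, by 0.6 kcal/mol: the two values count as about the same. The harmonic treatment of free energy brings a barrier that comes to 16.7 kcal/mol above the reactant at its lowest located minimum, in free energy (harmonic, 1 atm) at ωB97M-V/def2-TZVP//B3LYP-D3(BJ)/def2-SVP in the gas phase. At B3LYP-D3(BJ)/def2-SVP in the gas phase, free energy (harmonic, 1 atm) in place of electronic energy raises the barrier, counted from the reactant at its lowest located minimum, by 1.6 kcal/mol. Low modes treated after Grimme bring a barrier that comes to 16.3 kcal/mol above the reactant at its lowest located minimum, in free energy (low modes after Grimme, 1 atm) at ωB97M-V/def2-TZVP//B3LYP-D3(BJ)/def2-SVP in the gas phase. At B3LYP-D3(BJ)/def2-SVP in the gas phase, free energy (low modes after Grimme, 1 atm) in place of electronic energy raises the barrier, counted from the reactant at its lowest located minimum, by 1.2 kcal/mol. The other standard state remains to be placed. The harmonic treatment there gives a barrier that comes to 16.7 kcal/mol above the reactant at its lowest located minimum, in free energy (harmonic, 1 M) at ωB97M-V/def2-TZVP//B3LYP-D3(BJ)/def2-SVP in the gas phase. With the low modes after Grimme, the step shows a barrier that comes to 16.3 kcal/mol above the reactant at its lowest located minimum, in free energy (low modes after Grimme, 1 M) at ωB97M-V/def2-TZVP//B3LYP-D3(BJ)/def2-SVP in the gas phase.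

The same structures also serve for other levels of theory. Keeping the structures of the saddle point and of the minima on both sides as B3LYP-D3(BJ)/def2-SVP gave them, the barrier in electronic energy above the reactant at its lowest located minimum in the gas phase is 11.4 kcal/mol at B3LYP-D3(BJ)/def2-SVP, 15.3 kcal/mol at ωB97X-D/6-311+G(d,p), 14.0 kcal/mol at ωB97X-D/def2-SVP and 15.1 kcal/mol at ωB97M-V/def2-TZVP. Set against the level of the geometries, the shifts read plainly: going from B3LYP-D3(BJ)/def2-SVP to ωB97X-D/def2-SVP//B3LYP-D3(BJ)/def2-SVP, in electronic energy in the gas phase, raises the barrier, counted from the reactant at its lowest located minimum, by 2.6 kcal/mol. Likewise, going from B3LYP-D3(BJ)/def2-SVP to ωB97X-D/6-311+G(d,p)//B3LYP-D3(BJ)/def2-SVP, in electronic energy in the gas phase, raises the barrier, counted from the reactant at its lowest located minimum, by 3.9 kcal/mol.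

Where does the path end? It ends at the aminoborane `C=CCCN(C)B(F)F`. The step has a reaction energy that comes to -25.3 kcal/mol between the minima at the two ends of the path, in electronic energy at ωB97M-V/def2-TZVP//B3LYP-D3(BJ)/def2-SVP in the gas phase. It also has a reaction energy that comes to -24.7 kcal/mol between the minima at the two ends of the path, in electronic energy at B3LYP-D3(BJ)/def2-SVP in the gas phase.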